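At the reactant end of the path, before any bond has started to change, the molecule is a five-membered ring of four carbons and one nitrogen: `C[C:1]1=[C:5](OC(F)(F)F)[N:7](C)[C:6](=[O:3])[C:2]1=O`. The reaction as drawn is `C[C:1]1=[C:5](OC(F)(F)F)[N:7](C)[C:6](=[O:3])[C:2]1=O>>C[C:1](/[C:5](OC(F)(F)F)=[N:7]/C)=[C:2]=O.[C-:6]#[O+:3]`. The step drawn here, read from left to right, is a loss of carbon monoxide from a pyrrole-2,3-dione to an imidoylketene.

Going round the ring from the nitrogen, N7 is bonded to C5 and C6 and bears a methyl group. C6 carries O3 as a carbonyl group and is bonded on its other side to C2. C2 is a second carbonyl carbon, with an unlabelled oxygen, and is bonded to C1. C1 bears a methyl group and is joined to C5 by the one carbon-carbon double bond of the ring. C5 is bonded to N7, which closes the ring, and bears a trifluoromethoxy group through that group's oxygen. Each of the five ring atoms thus carries one group, and none carries a hydrogen.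

Two bonds break, and both end at C6: N7-C6 breaks and C6-C2 breaks. C6 and O3 leave as carbon monoxide, `[C-:6]#[O+:3]`, and C6-O3 rises to a triple bond. C6 goes from three neighbours to one. What remains of the ring is the open chain of `C/[N:7]=[C:5](\OC(F)(F)F)[C:1](C)=[C:2]=O`. In that chain, N7-C5 rises to a double bond, C2-C1 rises to a double bond, and C1-C5 drops to a single bond. Read along the chain from the ketene oxygen, the atoms run C2, C1, C5, N7, with double bonds between C2 and C1 and between C5 and N7, and a single bond between C1 and C5.

N7 goes from three neighbours to two, C5 and its methyl group. C2 also goes from three neighbours to two, C1 and its oxygen, and that oxygen is drawn with a double bond on both sides. C1 and C5 keep three neighbours each. Both methyl groups and the trifluoromethoxy group stay on the atoms that bear them, so the methyl group on C1 ends on the terminal carbon of the ketene unit, and C5 ends with the trifluoromethoxy group beside its double bond to N7. No bond joins two atoms that were apart in the reactant: the changes are two breaks and four changes of order, and one molecule becomes two.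

At B3LYP-D3(BJ)/def2-SVP in the gas phase: electronic energies, counted from the minimum at the reactant end of the path; a bond's progress is the share made of its change in Wiberg bond order between the path's two ends. The barrier comes to 43.6 kcal/mol, the reaction energy to +33.2 kcal/mol. The saddle point has N7-C6 at 2.13 Å (bond order 0.28) and C6-C2 at 2.19 Å (bond order 0.28). There the two breaking bonds have come 72% of their way on the mean; in its class, 49 steps computed alike, the median is 75% and eight of ten lie between 71% and 78%: this step lies at the lower edge of that span. Halved at the median of their reaction energies, +39.7 kcal/mol, these steps show a median of 73% at the saddle points of the less uphill half and of 75% in the other half: in this class the bonds have come less far at the saddle points of the less uphill steps; this step is of the less uphill half. Three classes computed alike, in the order of their median reaction energies, each with that median and with the median of how far the bonds have come at its saddle points: 78 steps of the kind a Diels-Alder reaction with an alkyne as the dienophile: -54.9 kcal/mol, 29%; 54 steps of the kind a ring closure of an alpha-diazoimine to a 1,2,3-triazole: -22.4 kcal/mol, 20%; this step's own class, 49 steps: +39.7 kcal/mol, 75%. This step's reaction energy is better taken from ωB97M-V/def2-TZVP, which on the same geometries gives +25.0 kcal/mol. At ωB97M-V/def2-TZVP the median reaction energy for this step's class would be about +31 kcal/mol in place of +39.7 kcal/mol.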